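We begin at the reactant end of the path, where every bond stands as drawn, and we write the whole step on the board: `C=C[N:3]=[N+:4]=[N-:8].CS(=O)(=O)/[CH:2]=[CH:5]/C>>C=C[N:3]1[N:4]=[N:8][C@@H:5](C)[C@@H:2]1S(C)(=O)=O`. Take the left-hand molecule, `C=C[N:3]=[N+:4]=[N-:8]`. It holds a chain of three nitrogens: N3 carries the vinyl group, N4 stands in the middle with the formal positive charge, and N8 stands at the terminus with the formal negative charge. Now the right-hand molecule, `CS(=O)(=O)/[CH:2]=[CH:5]/C`. Its carbon-carbon double bond runs between C2 and C5; C2 bears the methylsulfonyl group, a sulfur with two oxygens and a methyl, and C5 bears a plain methyl group.

As drawn, from left to right, this step is a 1,3-dipolar cycloaddition of an azide to an alkene.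

Let us read the drawing of the product, `C=C[N:3]1[N:4]=[N:8][C@@H:5](C)[C@@H:2]1S(C)(=O)=O`. Two bonds form, N3-C2 and N8-C5, so the atoms N3, N4, N8, C5 and C2 close a ring of five. C2-C5 drops to a single bond, and N3-N4 drops to a single bond as well. In the drawn ring N4 and N8 stand joined by a double bond, the formal charges are gone, N3 keeps its vinyl group, and C2 and C5 keep their groups as two neighbouring ring carbons.

We agree on our terms at this point. The setting, unless another is named: electronic energy, B3LYP-D3(BJ)/def2-SVP, the gas phase, with a barrier measured from the complex of the two partners. By bond order is meant the Wiberg bond order in the IAO basis, by charge the IAO charge.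

We walk the path now with our eyes on two pairs of atoms, N3 with C2 and N8 with C5. How far apart do they stand near the start of the stretch? 3% of the way along the stretch of the path in which the bonds change, the electronic energy at B3LYP-D3(BJ)/def2-SVP in the gas phase lies 8.3 kcal/mol above the complex of the two partners; N3-C2 measures 2.50 Å (bond order 0.06), N8-C5 measures 2.61 Å (0.06).

Where does the transition state lie on the stretch that joins N3 to C2 and N8 to C5? The transition state comes at 48% of the stretch of the path in which the bonds change.

How high does the path stand there, on the way to N3-C2 and N8-C5? The calculation finds a barrier that comes to 18.5 kcal/mol above the complex of the two partners, in electronic energy at B3LYP-D3(BJ)/def2-SVP in the gas phase. Beside it we write a barrier that comes to 23.4 kcal/mol above the complex of the two partners, in electronic energy at ωB97M-V/def2-TZVP//B3LYP-D3(BJ)/def2-SVP in the gas phase.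

How far have the bond changes come at that transition state? Judged by how far the bond changes have come at the transition state, 38% on average (under 40% early, over 60% late), the transition state is early; the per cent of the stretch says where it lies on the way, which is another measure. Along the path the bonds change in one stage.

We move on along the stretch and read N3-C2 and N8-C5 there. 98% of the way along the stretch of the path in which the bonds change, the electronic energy at B3LYP-D3(BJ)/def2-SVP in the gas phase lies 11.3 kcal/mol below the complex of the two partners; N3-C2 measures 1.57 Å (bond order 0.91), N8-C5 measures 1.53 Å (0.94).

From the point at 98% of that stretch the energy has 9.2 kcal/mol yet to fall to the minimum at the product end of the path. Our path carries a reaction energy of -20.5 kcal/mol between the minima at the two ends of the path, in electronic energy at B3LYP-D3(BJ)/def2-SVP in the gas phase.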